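Which bonds have to be made and broken in `CC[C:7]#[C:8][CH2:6][O:4][S@@:9](C)=O>>CC[C:7](=[C:8]=[CH2:6])[S@:9](C)(=O)=[O:4]`?

The step drawn here, read from left to right, is a [2,3] rearrangement of a propargyl sulfinate to an allenyl sulfone.

C7-S9 forms and C6-O4 breaks. In the reactant, the sulfur S9 is bonded to O4, to a methyl group and to a second oxygen. O4 links S9 to the methylene carbon C6, C6 is joined to C8, and C8 is joined to C7 by a triple bond. C7 carries an ethyl group.

What do the other bonds among these atoms become? C8-C6 rises to a double bond, and O4-S9 rises to a double bond. C7-C8, a triple bond in the reactant, is a double bond in the product.

What stands on the reacting atoms in the product? C7 carries the ethyl group and S9. C8 has a double bond on either side, and C6 is a terminal methylene. S9 bears the methyl group and two double-bonded oxygens, O4 among them.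

The barriers told here are electronic energies, all at B3LYP-D3(BJ)/def2-SVP; barriers are heights above the reactant at its lowest located minimum; a solvent model enters by single points alone, on the geometries optimised in the gas phase.

For this step the calculation gives a barrier of 35.4 kcal/mol in the gas phase and of 34.1 kcal/mol in a conductor-like polarizable continuum model of toluene, a shift of -1.3 kcal/mol with the change of medium.

In the class as counted, 79 steps, the shifts centre on a median of -1.0 kcal/mol, with eight of ten inside -1.6 kcal/mol to -0.7 kcal/mol; this step belongs to those counted and lies within that span.

Should a further step of the class come up, take 1.0 kcal/mol off its barrier in the gas phase to estimate the one in the conductor-like model of toluene; the margin that goes with the estimate is 0.6 kcal/mol, the span's greatest distance from the median; the margin takes up the spread of the shift: how near a continuum model comes to a real solvent is another matter; with 0.6 kcal/mol of margin on 1.0 kcal/mol, eight cases of ten share the sign of the shift, while its size runs from -1.6 kcal/mol to -0.7 kcal/mol.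

On the present step 35.4 kcal/mol less 1.0 kcal/mol comes out at 34.4 kcal/mol, beside 34.1 kcal/mol computed in the conductor-like model of toluene; the gap, 0.3 kcal/mol, lies inside the margin; had nothing been taken off, 1.3 kcal/mol would lie between the two.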